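`[H]/N=[CH:6]/[N:4]=[C:7](/N)C(N)O`

Four atoms make up the ring in which the bonds change at the saddle point: H6, C6, N4 and C7. In the reactant `[H]/N=[CH:6]/[N:4]=[C:7](/N)C(N)O` the hydrogen H6 stands on C6, C6 is singly bonded to N4, and N4 is doubly bonded to C7. In the product `N=[C:6]=[N:4][CH:7](N)C(N)O` the same hydrogen stands on C7.

What has to happen to the bonds? C6-H6 breaks and C7-H6 forms, so the hydrogen crosses from one carbon to the other, past the nitrogen that lies between them. C6-N4 rises to a double bond. C7-N4 drops to a single bond. C6 ends up with a double bond to a nitrogen on either side, while C7 ends up with four single bonds: to the former H6, to N4, to its amino group and to the carbon that carries an amino and a hydroxyl group.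

How is the climb counted, and on which structures? The saddle point and the minima on both sides of it were optimised once, and every other level is a single point on those structures. As for the convention, the level is B3LYP-D3(BJ)/def2-SVP in the gas phase and the energies are given in electronic energy, unless something else is named; a barrier is counted from the minimum at the reactant end of the path.

How high is the barrier where the geometries were found, and what separates the two ends of the path? The optimised structures yield a 69.1 kcal/mol barrier in electronic energy above the minimum at the reactant end of the path at B3LYP-D3(BJ)/def2-SVP in the gas phase. The product minimum then comes with a reaction energy of 9.6 kcal/mol in electronic energy between the minima at the two ends of the path at B3LYP-D3(BJ)/def2-SVP in the gas phase.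

What remains when the dispersion term is left away? A single point brings a 69.1 kcal/mol barrier in electronic energy above the minimum at the reactant end of the path at B3LYP/def2-SVP//B3LYP-D3(BJ)/def2-SVP in the gas phase. Put as a shift, at B3LYP-D3(BJ)/def2-SVP, in electronic energy, the D3(BJ) dispersion term moves the barrier, counted from the minimum at the reactant end of the path, by 0.1 kcal/mol, which counts as about the same. For the two ends of the path this level has a reaction energy of 9.3 kcal/mol in electronic energy between the minima at the two ends of the path at B3LYP/def2-SVP//B3LYP-D3(BJ)/def2-SVP in the gas phase.

What does the next level in the series say of the same hydrogen shift? Here the calculation finds a 66.2 kcal/mol barrier in electronic energy above the minimum at the reactant end of the path at M06-2X/def2-TZVP//B3LYP-D3(BJ)/def2-SVP in the gas phase. Against the geometry's own level, in electronic energy in the gas phase, the change from B3LYP-D3(BJ)/def2-SVP to M06-2X/def2-TZVP//B3LYP-D3(BJ)/def2-SVP lowers the barrier, counted from the minimum at the reactant end of the path, by 2.9 kcal/mol. Between reactant and product it has a reaction energy of 3.3 kcal/mol in electronic energy between the minima at the two ends of the path at M06-2X/def2-TZVP//B3LYP-D3(BJ)/def2-SVP in the gas phase.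

And the remaining level? The single points come to a 66.1 kcal/mol barrier in electronic energy above the minimum at the reactant end of the path at ωB97M-V/def2-TZVP//B3LYP-D3(BJ)/def2-SVP in the gas phase, and to a reaction energy of 5.1 kcal/mol in electronic energy between the minima at the two ends of the path at ωB97M-V/def2-TZVP//B3LYP-D3(BJ)/def2-SVP in the gas phase. Against the geometry's own level, in electronic energy in the gas phase, the change from B3LYP-D3(BJ)/def2-SVP to ωB97M-V/def2-TZVP//B3LYP-D3(BJ)/def2-SVP lowers the barrier, counted from the minimum at the reactant end of the path, by 3.1 kcal/mol.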